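`C[C:6](C#N)=[N+:5]=[N-:2].N#C[C:1]#[CH:4]>>C[C@@:6]1(C#N)[N:5]=[N:2][C:1](C#N)=[CH:4]1`

`C[C:6](C#N)=[N+:5]=[N-:2].Cl[C:1]#[CH:4]>>C[C@@:6]1(C#N)[N:5]=[N:2][C:1](Cl)=[CH:4]1`

Each of the two reactions drawn here, read from left to right, is a 1,3-dipolar cycloaddition of a diazo compound to an alkyne.

The cyano member and the chloro member start from the same diazo compound, in which C6 carries a methyl group and a cyano group and is joined to the central nitrogen N5, with N2 at the end of the chain. The partner in each is a terminal alkyne: C4 carries hydrogen, and C1 carries the group that differs. The bond changes are the same in both reactions. Two bonds form, C6-C4 and N2-C1, and they link the two ends of the diazo chain to the two alkyne carbons. No bond is drawn as breaking. C6-N5 drops to a single bond, and the triple bond C4-C1 becomes a double bond. The one change from member to member is the group on C1: a cyano group in the cyano member, a chlorine atom in the chloro member. It stands directly on a reacting atom, one that gains a bond to N2. Each product is a five-membered ring of C6, N5, N2, C1 and C4, with N5 and N2 joined by a double bond and C1 and C4 by another. In that ring C6 bears the methyl and cyano groups, and C1 keeps its group.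

All barriers here are electronic energies in the gas phase; a gap is called only where it is larger than 1.0 kcal/mol; each structure is the one optimised at B3LYP-D3(BJ)/def2-SVP, whatever the level of its energy; a barrier means, for both members, the height above the separated molecules. At B3LYP/def2-SVP the calculation gives 17.4 kcal/mol for the cyano member and 20.3 kcal/mol for the chloro member, a gap of 2.9 kcal/mol with the cyano member as the lower. The cyano member's barrier stands at 11.4 kcal/mol and the chloro member's at 14.3 kcal/mol at B3LYP-D3(BJ)/def2-SVP: the cyano member has the lower one, by 2.9 kcal/mol. The cyano member's barrier moves by -6.0 kcal/mol from B3LYP/def2-SVP to B3LYP-D3(BJ)/def2-SVP, the chloro member's by -6.0 kcal/mol: taken as the chloro member's barrier less the cyano member's, the gap is +2.9 kcal/mol before the change and after, no move to the tenth. For the 327 pairs counted in this class, which 313 reactions make up, barriers move by 6.9 kcal/mol in the median, gaps by 0.7 kcal/mol, each taken without its sign; in eight of ten pairs the gap moves by 1.8 kcal/mol at most; of the 238 pairs whose gap is called at B3LYP/def2-SVP, the order is kept at B3LYP-D3(BJ)/def2-SVP by 184, turned round by 11 and too close to call for 43; this pair is among those counted. With a further pair of the class in view, the gap at B3LYP-D3(BJ)/def2-SVP is usually found within 1.8 kcal/mol of the gap at B3LYP/def2-SVP; the barriers themselves move at least twice as far: 6.9 kcal/mol in the median against 0.7 kcal/mol; none of these numbers says how accurate either level is. This pair's gap moves by 0.0 kcal/mol, within the 1.8 kcal/mol that eight of ten keep; and the order stands: the lower barrier is the cyano member's at B3LYP/def2-SVP and at B3LYP-D3(BJ)/def2-SVP.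

How often such an estimate holds was counted on some computed cases of the class; for further cases it may hold less often.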